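On seeing the two structures, the forecaster thought of a cycloaddition in which a three-atom unit closes onto an alkene. The drawn structures allow that much to be read directly. Partner A is `[CH2-:2][N+:1]#[C:3]c1ccc(OC)cc1`, which bears N1, C2 and C3, and partner B is `[CH2:5]=[CH:7]CC#N`, which bears C5 and C7. In `COc1ccc([C:3]#[N+:1][CH2-:2])cc1` the methylene carbon C2 bears the formal negative charge, N1 the formal positive charge, and C3 carries the methoxyphenyl ring. In `N#CC[CH:7]=[CH2:5]` the terminal carbon is C5, and C7 carries the methylene group that leads to the cyano group. C3-C7 forms and C2-C5 forms, which gives the ring of `COc1ccc([C:3]2=[N:1][CH2:2][CH2:5][C@@H:7]2CC#N)cc1`.

The forecaster reasoned that the occupied frontier orbital of the ylide would be large on C2, so that donation from C2 into the alkene should be the leading interaction. It reasoned that the cyano group, being separated from the double bond by a methylene group, could not conjugate with it and would exert only an inductive pull. The methoxy group was expected to help the donor side only slightly. The forecaster concluded that the orbital gap would stay moderate, and it expected the cost of bringing two molecules together to come on top of the electronic barrier. For the geometry, the forecaster argued that C2 would reach for the accessible terminal carbon C5, so that C2-C5 should be the shorter of the two contacts at the saddle point. C3-C7 was expected to be the longer one, since to the forecaster it joined the aryl-bearing carbon to the substituted alkene carbon. The forecaster judged that the reaction would release much free energy through two new sigma bonds, and it therefore expected the transition state to lie early.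

The geometry comes before the energies. The optimised saddle point, marked by a single imaginary frequency of 318i cm-1, has C3-C7 at 2.42 Å at the transition state. On this contact, the forecast of 2.52 Å for C3-C7 is 0.10 Å longer than the calculated value and counts as a hit. The other contact appears with C2-C5 at 2.47 Å. The forecast of 2.22 Å for C2-C5 is 0.25 Å shorter than the calculated value. At the far end the same two bonds are found as C3-C7 at 1.53 Å at the product end of the path and C2-C5 at 1.55 Å.

How far has the bonding come at the saddle point? A convention is needed here: the charges are IAO charges and the bond orders are of Wiberg's kind, in the IAO basis, at B3LYP-D3(BJ)/def2-SVP. By this count C3-C7 has made 24% of its change in bond order at the transition state, and C2-C5 has made 25% of its change in bond order. The alkene bond shows a C7-C5 bond order of 1.69, and the ylide shows a C2-N1 bond order of 1.46. As to electron flow between the molecules, partner A has given up 0.14 e of charge at the transition state. Concerning the place of the saddle point on the path, the blind forecast that the transition state would be early holds: the saddle point is early.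

The orbital energies speak to the direction of the interaction: the gap from the HOMO of partner B to the LUMO of partner A at B3LYP-D3(BJ)/def2-SVP, 6.5 eV, is larger than the gap from the HOMO of partner A to the LUMO of partner B at B3LYP-D3(BJ)/def2-SVP, 5.0 eV.

The energies remain, and their convention is stated once: barriers are counted from the separated molecules; unless something else is named they are given in free energy (harmonic, 1 M), in the gas phase, at ωB97X-D/def2-TZVP//B3LYP-D3(BJ)/def2-SVP. For the ring closure as a whole the calculation finds a reaction energy in free energy (harmonic, 1 M) between the separate, relaxed molecules of the two sides at ωB97X-D/def2-TZVP//B3LYP-D3(BJ)/def2-SVP in the gas phase that comes to -59.0 kcal/mol. A decomposition of the electronic barrier is available as well: the 11.0 kcal/mol of electronic energy to distort partner A, the 5.1 kcal/mol of electronic energy to distort partner B and the electronic interaction energy of -15.9 kcal/mol between them add up to the barrier of 0.2 kcal/mol in electronic energy above the separated molecules at B3LYP-D3(BJ)/def2-SVP in the gas phase. The climb itself comes out as a barrier of 15.7 kcal/mol in free energy (harmonic, 1 M) above the separated molecules at ωB97X-D/def2-TZVP//B3LYP-D3(BJ)/def2-SVP in the gas phase. Against this number, the blind forecast of 22.0 kcal/mol for the barrier in free energy (harmonic, 1 M) above the separated molecules at ωB97X-D/def2-TZVP//B3LYP-D3(BJ)/def2-SVP in the gas phase lies 6.3 kcal/mol over the calculated value.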